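`C1CC([C:7](C2CCC2)=[O+:9][O-:3])C1.[NH3:1]`

Two bonds to make, C7-N1 and O3-H1, and one to break, N1-H1, in `C1CC([C:7](C2CCC2)=[O+:9][O-:3])C1.[NH3:1]>>C1CC([C:7](C2CCC2)([O:9][OH:3])[NH2:1])C1`. As drawn, from left to right, this step is an addition of an N-H bond across a carbonyl oxide. Partner A is `[O-:3][O+:9]=[C:7](C1CCC1)C1CCC1`, which bears O3, C7 and O9, and partner B is `[NH3:1]`, which bears N1 and H1.

Reading the drawing of partner A: C7 carries two cyclobutyl groups, has no hydrogen on it, and is double-bonded to O9. O9 holds the formal positive charge. O3 holds the formal negative charge, and O9 is its one neighbour. Each cyclobutyl group is a four-membered ring. In partner B, N1 has three hydrogens, H1 among them, and it keeps the other two. As drawn, N1 ends up on C7, H1 ends up on O3, and C7-O9 drops to a single bond. The two oxygens stay joined. The product is `[NH2:1][C:7]([O:9][OH:3])(C1CCC1)C1CCC1`, where C7 bears the amino group, O9 and both cyclobutyl groups.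

Open questions for later me: what does the saddle point look like, and where does it lie between the two ends of the path? Do the two bonds at H1 move as a pair? Which partner gives electrons? What does it cost to bend each partner into shape? How high is the barrier, and where does the step end?

Geometry comes first. The optimised saddle point has a single imaginary frequency of 243i cm-1 and lengths of 2.05 Å for C7-N1 and 1.75 Å for O3-H1 and 1.06 Å for N1-H1 at the transition state. The path opens with N1-H1 measuring 1.03 Å at the reactant end of the path. It closes with C7-N1 measuring 1.46 Å at the product end of the path and O3-H1 measuring 0.98 Å. Which bonds carry the motion in the imaginary mode? Of the stretching of the three forming and breaking bonds in the imaginary mode, C7-N1 makes up 55%. On the hydrogen's side, of the stretching of the three forming and breaking bonds in the imaginary mode, O3-H1 makes up 44%.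

Next, bonding. The charges are IAO charges and the bond orders are of Wiberg's kind, in the IAO basis, at B3LYP-D3(BJ)/def2-SVP. Taking the new bond to carbon on its own, C7-N1 has made 36% of its change in bond order at the transition state. For the hydrogen in transit, O3-H1 has made 13% of its change in bond order, and N1-H1 has made 14% of its change in bond order. N1-H1 and O3-H1 are about equally far along at the transition state, and along the path O3-H1 and N1-H1 change together. Set against the bond to carbon, at the transition state, C7-N1 is further along than O3-H1, and at the transition state, C7-N1 is further along than N1-H1. The same structure has a C7-O9 bond order of 1.32 at the transition state. So where on the path are we? On average the three forming and breaking bonds stand at 21% of their change in bond order, and the saddle point is early. The path has a single stage.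

Which way does charge go? Partner B has given up 0.20 e of charge at the transition state, and partner A has taken up 0.20 e of charge at the transition state. And which orbital pairing lies closer? The gap from the HOMO of partner B to the LUMO of partner A at B3LYP-D3(BJ)/def2-SVP, 5.4 eV, is smaller than the gap from the HOMO of partner A to the LUMO of partner B at B3LYP-D3(BJ)/def2-SVP, 7.2 eV.

Time for energies. What follows is free energy (harmonic, 1 atm) at ωB97M-V/def2-TZVP on geometries from B3LYP-D3(BJ)/def2-SVP in the gas phase, with each barrier counted from the separated molecules, wherever nothing else is named. What does the bending cost? The electronic distortion energy of partner B at B3LYP-D3(BJ)/def2-SVP in the gas phase, 2.1 kcal/mol, is smaller than that of partner A, 15.5 kcal/mol. Once the bent partners meet, the calculation has an electronic interaction energy of -23.4 kcal/mol between the two distorted partners at the transition state at B3LYP-D3(BJ)/def2-SVP in the gas phase.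

How high is the step? The calculation arrives at a barrier that comes to 11.4 kcal/mol above the separated molecules, in free energy (harmonic, 1 atm) at ωB97M-V/def2-TZVP//B3LYP-D3(BJ)/def2-SVP in the gas phase. And where does it end? The step closes with a reaction energy that comes to -26.6 kcal/mol between the separate, relaxed molecules of the two sides, in free energy (harmonic, 1 atm) at ωB97M-V/def2-TZVP//B3LYP-D3(BJ)/def2-SVP in the gas phase.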